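In `c1ccc([C:9](/[CH:8]=[CH:7]\[CH3:2])=[O:6])cc1` the carbonyl carbon C9 bears a phenyl ring and the doubly bonded oxygen O6, and its remaining neighbour is C8. C8 and C7 each carry one hydrogen and share a double bond. C7 also carries the methyl carbon C2, and one of the three hydrogens on C2 is named H2. The whole reaction as drawn is `c1ccc([C:9](/[CH:8]=[CH:7]\[CH3:2])=[O:6])cc1>>c1ccc(/[C:9](=[CH:8]/[CH:7]=[CH2:2])[OH:6])cc1`.

As drawn, from left to right, this step is a [1,5] sigmatropic shift of hydrogen from a methyl group, cis to the carbonyl group, to the oxygen of an enone or enal, giving a dienol.

Which bonds change between these atoms? H2 is the one atom that changes its neighbour: the C2-H2 bond breaks and the H2-O6 bond forms. Along the carbon chain, C2-C7 rises to a double bond and C7-C8 drops to a single bond. C8-C9 rises to a double bond, and C9-O6 drops to a single bond.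

What is new in the product `c1ccc(/[C:9](=[CH:8]/[CH:7]=[CH2:2])[OH:6])cc1`? O6 now bears the former H2 as a hydroxyl group on C9, and C2 is now a methylene end with two hydrogens.

Barriers from the reactant at its lowest located minimum, in electronic energy, in the gas phase, on geometries optimised at B3LYP-D3(BJ)/def2-SVP. Between B3LYP/def2-SVP and B3LYP-D3(BJ)/def2-SVP this step's barrier moves by -0.5 kcal/mol: from 27.9 kcal/mol to 27.4 kcal/mol. For that change the class's median is -0.3 kcal/mol over 225 steps computed alike; eight of ten lie between -0.6 kcal/mol and +0.2 kcal/mol; this step lies inside that span. The class's median move, -0.3 kcal/mol, is slight, and the allowance is what counts; on a next step computed alike the B3LYP/def2-SVP barrier and the class's median together estimate the barrier that B3LYP-D3(BJ)/def2-SVP would give, allowance 0.5 kcal/mol: in eight of ten cases or more a counted step stayed within the allowance. Taken as it is, this step's barrier at B3LYP/def2-SVP misses the one at B3LYP-D3(BJ)/def2-SVP by 0.5 kcal/mol; with the median added it reads 27.6 kcal/mol and misses by 0.2 kcal/mol: within the allowance. This step is one of the 225 steps counted.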